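`F/[CH:5]=[CH:4]/[C:6](Cl)=[CH:8]\[CH3:9]`

I start with what is drawn. C9 is a methyl carbon, and H9 is one of its three hydrogens. C8 stands next to C9, and C8 is double-bonded to C6. C6 carries the chlorine. C4 stands next to C6, and C4 is double-bonded to C5. C5 carries the fluorine and one hydrogen. So the chain runs C9, C8, C6, C4, C5, with a reacting atom at each end. Here is the step: `F/[CH:5]=[CH:4]/[C:6](Cl)=[CH:8]\[CH3:9]>>F[CH2:5]/[CH:4]=[C:6](/Cl)[CH:8]=[CH2:9]`.

H9 must leave C9 and go to C5. So H9-C5 forms and H9-C9 breaks. That is the whole count: one bond forms, one breaks. In the drawing the double bonds move as well. C9-C8 rises to a double bond and C6-C4 rises to a double bond. C8-C6 drops to a single bond and C4-C5 drops to a single bond. C5 ends up with two hydrogens and the fluorine. As drawn, from left to right, this step is a [1,5]-sigmatropic hydrogen shift.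

What would one expect from the structures alone? The forecaster reasoned that H9 would bridge C9 and C5 at once in a single transition state. It thought no intermediate should appear. The forecaster judged the chlorine and the fluorine to be small perturbations of the barrier. The forecaster reasoned that neither bond change would lead clearly because H9 would be shared nearly equally between two carbons of comparable character. The transition state should lie about midway between the two ends, and the path should run in one continuous stage.

Now to the calculation. What follows is electronic energy at B3LYP-D3(BJ)/def2-SVP in the gas phase, with each barrier counted from the minimum at the reactant end of the path, wherever nothing else is named. Charges are IAO charges and bond orders are Wiberg bond orders in the IAO basis.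

I watch H9 between C9 and C5. At 23% of the stretch of the path in which the bonds change, the electronic energy at B3LYP-D3(BJ)/def2-SVP in the gas phase is 22.4 kcal/mol above the minimum at the reactant end of the path, with H9-C5 at 1.82 Å (bond order 0.10), H9-C9 at 1.13 Å (0.83).

Where does the transition state lie? The transition state lies at 52% of the stretch of the path in which the bonds change.

How far have the two bonds come at that point? The blind forecast that the transition state would be central holds: the two forming and breaking bonds have made 50% of their change in bond order at the transition state, on average: by that measure (under 40% early, over 60% late) it is central; where it lies on the way, in per cent of the stretch, is another measure.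

And the sequence of H9-C5 and H9-C9? The blind forecast that the two bonds would change together along the path is left without a verdict here. At the transition state, H9-C9 and H9-C5 are about equally far along. I take each bond in turn. H9-C5 has made half of its change by 53% of the stretch of the path in which the bonds change. H9-C9 has made half of its change by 51% of that stretch.

How high is the top? For the top I take a 37.8 kcal/mol barrier above the minimum at the reactant end of the path, in electronic energy at ωB97M-V/def2-TZVP//B3LYP-D3(BJ)/def2-SVP in the gas phase. Beside that stands a 34.4 kcal/mol barrier above the minimum at the reactant end of the path, in electronic energy at B3LYP-D3(BJ)/def2-SVP in the gas phase. The blind forecast of 36.0 kcal/mol for the barrier in electronic energy above the minimum at the reactant end of the path at B3LYP-D3(BJ)/def2-SVP in the gas phase lies 1.6 kcal/mol over the calculated value and counts as a hit.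

Then the shape of the whole path: the blind forecast that the path would run in one stage holds: the path runs in one stage.

I go back to C5 and C9 past the top. At 100% of the stretch of the path in which the bonds change, the electronic energy at B3LYP-D3(BJ)/def2-SVP in the gas phase is 16.2 kcal/mol above the minimum at the reactant end of the path, with H9-C5 at 1.11 Å (bond order 0.88), H9-C9 at 1.98 Å (0.05). At 100% of that stretch the path is not yet at its end: the energy there lies 11.7 kcal/mol above the minimum at the product end of the path. The calculation gives a reaction energy of 4.5 kcal/mol between the minima at the two ends of the path, in electronic energy at B3LYP-D3(BJ)/def2-SVP in the gas phase.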